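The step `CC(=O)O[c:9]1nc[cH:1][n:7][n:6]1.CS[C:4]#[CH:3]>>CS[c:4]1[cH:1]cn[c:9](OC(C)=O)[cH:3]1.[N:7]#[N:6]` requires that C9-C3 and C1-C4 form and that C9-N6 and N7-C1 break, and N6 and N7 leave as dinitrogen. Partner A is `CC(=O)O[c:9]1nc[cH:1][n:7][n:6]1`, which bears C1, N6, N7 and C9, and partner B is `[CH:3]#[C:4]SC`, which bears C3 and C4. As drawn, from left to right, this step is a Diels-Alder reaction of a triazine or pyridazine with an alkyne in which dinitrogen leaves in the same kinetic step. From the saddle point the path followed at this level leads down to the aromatic ring and dinitrogen and passes the bicyclic adduct's geometry without stopping at a minimum. In partner A, C9 carries the acetoxy group and C1 carries a hydrogen; in partner B, C4 carries the methylthio group and C3 carries a hydrogen. Each new bond therefore joins one carbon bearing a group to one bearing hydrogen. Do the two new bonds differ at the saddle point, with one end of the ring closing ahead of the other? And do the two ring bonds of partner A give way along with them, or only once the new bonds exist?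

The optimised saddle point has lengths of 2.16 Å for C9-C3 and 2.17 Å for C1-C4 and 1.38 Å for C9-N6 and 1.38 Å for N7-C1 at the transition state. The ring bonds of partner A start from C9-N6 measuring 1.33 Å at the reactant end of the path and N7-C1 measuring 1.33 Å. The new bonds finish at C9-C3 measuring 1.40 Å at the product end of the path and C1-C4 measuring 1.41 Å. How far has each bond come at the saddle point? The bond orders are of Wiberg's kind, in the IAO basis and the charges are IAO charges, at B3LYP-D3(BJ)/def2-SVP. For the new bonds, the bond order of C9-C3 at the transition state, 0.33, and that of C1-C4, 0.33, are about the same, and C1-C4 and C9-C3 are about equally far along at the transition state. For the ring bonds, the bond order of C9-N6 at the transition state, 1.21, is smaller than that of N7-C1, 1.27, and at the transition state, C9-N6 and N7-C1 are about equally far along. The link between the departing nitrogens and the link between the alkyne carbons show N6-N7 with a bond order of 1.62 at the transition state and C3-C4 with a bond order of 2.38. Where between reactant and product does this point lie? On average the four forming and breaking bonds stand at 20% of their change in bond order, and the saddle point is early.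

What is the sequence of events along the path? The path runs in two stages through a single transition state, with no minimum between them. Along the path C1-C4 and C9-C3 change together, and along the path C9-N6 and N7-C1 change together. Along the path C1-C4 changes before N7-C1, and along the path C9-N6 lags behind C9-C3. Which partner gives electrons on the way up? Partner B has given up 0.04 e of charge at the transition state, and partner A has taken up 0.04 e of charge at the transition state.

How high is the barrier, and where does the step end? Unless something else is named, an energy here is a free energy (low modes after Grimme, 1 atm) at ωB97M-V/def2-TZVP on geometries from B3LYP-D3(BJ)/def2-SVP in the gas phase and a barrier is counted from the separated molecules. The calculation gives a 37.2 kcal/mol barrier at ωB97M-V/def2-TZVP//B3LYP-D3(BJ)/def2-SVP in the gas phase, in free energy (low modes after Grimme, 1 atm), above the separated molecules. The step closes with a -97.8 kcal/mol reaction energy at ωB97M-V/def2-TZVP//B3LYP-D3(BJ)/def2-SVP in the gas phase, in free energy (low modes after Grimme, 1 atm), between the separate, relaxed molecules of the two sides.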